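`CCC(=O)[C:13]1=[CH:4][CH2:3][CH2:5][CH:1]=[C:7]1C.[CH:8]#[CH:6]`

What has to happen to H3-C3 and C5-H5, and to H3-C8 and H5-C6, in this step: `CCC(=O)[C:13]1=[CH:4][CH2:3][CH2:5][CH:1]=[C:7]1C.[CH:8]#[CH:6]>>CCC(=O)[c:13]1[cH:4][cH:3][cH:5][cH:1][c:7]1C.[CH2:8]=[CH2:6]`?

The step drawn here, read from left to right, is a transfer of two hydrogens from a cyclohexadiene to an alkyne, drawn as one step.

Two bonds have to form, H3-C8 and H5-C6, and two have to break, H3-C3 and C5-H5. H3 passes from C3 to C8, and H5 passes from C5 to C6. The molecule that gives up the hydrogens, `CCC(=O)[C:13]1=[CH:4][CH2:3][CH2:5][CH:1]=[C:7]1C`, is a six-membered carbon ring with double bonds between C13 and C4 and between C1 and C7. It carries a propanoyl group on C13 and a methyl group on C7. C3 and C5 are neighbouring methylene carbons of the ring; H3 is one of the two hydrogens on C3, and H5 is one of the two on C5. The molecule that takes the hydrogens up, `[CH:8]#[CH:6]`, is ethyne, with one hydrogen on each of C8 and C6. On the product side, `CCC(=O)[c:13]1[cH:4][cH:3][cH:5][cH:1][c:7]1C` is a ketone built on a benzene ring, and C3 and C5 hold one hydrogen each. Its partner, `[CH2:8]=[CH2:6]`, is ethene, with two hydrogens on each of C8 and C6. C3-C5, C3-C4, C5-C1 and C7-C13 gain double-bond character, while C13-C4 and C1-C7 give up the double bonds drawn in the reactant. C8-C6 goes from a triple bond to a double bond.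

Electronic energies in the gas phase are used throughout; reaction energies are differences between the separate, relaxed molecules of the two sides; the two levels differ in how the energy is computed, not in the structures: the geometries are those of B3LYP-D3(BJ)/def2-SVP.

From B3LYP-D3(BJ)/def2-SVP to B3LYP-D3(BJ)/def2-TZVP this step's reaction energy goes from -55.5 kcal/mol to -53.9 kcal/mol: a shift of +1.6 kcal/mol.

Within the class, over 46 counted steps, the shift has its median at +0.9 kcal/mol; +0.6 kcal/mol to +1.4 kcal/mol holds eight of ten; this step, not one of those counted, lies over that span.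

For a further step of this class, the estimate of the reaction energy at B3LYP-D3(BJ)/def2-TZVP is the value at B3LYP-D3(BJ)/def2-SVP plus 0.9 kcal/mol, usually to within 0.5 kcal/mol, that span's farthest reach from its median; the margin tells how well the one level can stand in for the other in this class, not how accurate either is; the margin, 0.5 kcal/mol, is more than half of the median's 0.9 kcal/mol: the rule tells which way the reaction energy shifts rather than by how much.

On this step: -55.5 kcal/mol plus 0.9 kcal/mol gives -54.6 kcal/mol, where B3LYP-D3(BJ)/def2-TZVP gives -53.9 kcal/mol; the difference, 0.7 kcal/mol, is outside the margin; without the median shift the two values lie 1.6 kcal/mol apart.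

How often such an estimate holds was counted on some computed cases of the class; for further cases it may hold less often.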